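`C[Si-:7](C)[S@H+:2]CCC(F)F`

This case is best read from the drawn atoms outward. Silicon Si7 carries two methyl groups and a negative formal charge, and it is bonded to sulfur S2. S2 carries a positive formal charge and three substituents: Si7, the hydrogen H2, and a chain of three carbons whose terminal carbon bears two fluorine atoms. The two formal charges therefore sit on neighbouring atoms. The reaction as drawn is `C[Si-:7](C)[S@H+:2]CCC(F)F>>C[SiH:7](C)[S:2]CCC(F)F`. The step drawn here, read from left to right, is a shift of a hydrogen from sulfur to silicon in the Lewis adduct of a silylene with a single thiol molecule, the second half of the insertion into the S-H bond, computed in the gas phase.

Read from the structures, two bonds are at stake: Si7-H2 forms and S2-H2 breaks. H2 leaves S2 and ends on Si7. On the right-hand side Si7 holds its two methyl groups, the former H2 and S2, while S2 holds Si7 and the chain, and neither atom carries a formal charge. The Si7-S2 link is drawn as a single bond on both sides. The two methyl groups stay on Si7 and the chain stays on S2 throughout the drawing, so the carbon-fluorine bonds stand outside the change.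

What is open, then, concerns three atoms, Si7, S2 and H2: how high the path climbs, and where along it the transition state stands. The drawing fixes the bonds and says nothing of the energy; that has to come from the calculation. Two conventions come first. Unless something else is named, an energy here is an electronic energy at B3LYP-D3(BJ)/def2-SVP in the gas phase and a barrier is counted from the minimum at the reactant end of the path. By bond order is meant the Wiberg bond order in the IAO basis, by charge the IAO charge.

The path runs in one stage. The atom to follow is H2, with its bonds to Si7 and S2. The point at 25% of the stretch of the path in which the bonds change has an electronic energy at B3LYP-D3(BJ)/def2-SVP in the gas phase of 6.8 kcal/mol above the minimum at the reactant end of the path, with 2.09 Å for Si7-H2 (bond order 0.15), 1.39 Å for S2-H2 (0.81).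

Where does the transition state lie? The transition state comes at 59% of the stretch of the path in which the bonds change. How high does it stand? The calculation gives an 8.3 kcal/mol barrier at B3LYP-D3(BJ)/def2-SVP in the gas phase, in electronic energy, above the minimum at the reactant end of the path. Beside it stands an 11.8 kcal/mol barrier at ωB97M-V/def2-TZVP//B3LYP-D3(BJ)/def2-SVP in the gas phase, in electronic energy, above the minimum at the reactant end of the path. How far have the two bonds gone in bond order at that saddle point? The two forming and breaking bonds have made 53% of their change in bond order at the transition state, on average: by that measure (under 40% early, over 60% late) it is central; where it lies on the way, in per cent of the stretch, is another measure.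

The atoms to look at once more are H2, Si7 and S2. The point at 94% of the stretch of the path in which the bonds change has an electronic energy at B3LYP-D3(BJ)/def2-SVP in the gas phase of 1.0 kcal/mol above the minimum at the reactant end of the path, with 1.51 Å for Si7-H2 (bond order 0.84), 2.03 Å for S2-H2 (0.11). The point at 94% of that stretch is not the path's end: its energy stands 56.8 kcal/mol above the minimum at the product end of the path. The step as drawn has a -55.8 kcal/mol reaction energy at B3LYP-D3(BJ)/def2-SVP in the gas phase, in electronic energy, between the minima at the two ends of the path.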